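The first thought on seeing `CCOC(=O)[N-:9]/[N+:2](C)=[N:6]/C.C[CH:5]=[CH2:7]>>CCOC(=O)[N:9]1[N:2](C)[N:6](C)[CH2:7][C@@H:5]1C` would go to the row of three nitrogens in the left-hand molecule. The step drawn here, read from left to right, is a 1,3-dipolar cycloaddition of an azimine to an alkene. Partner A is `CCOC(=O)[N-:9]/[N+:2](C)=[N:6]/C`, which bears N2, N6 and N9, and partner B is `[CH2:7]=[CH:5]C`, which bears C5 and C7. N9 carries the ester group and the formal negative charge, N2 carries a methyl group and the formal positive charge, and N6, doubly bonded to N2, carries a second methyl group. In partner B, C7 is the terminal methylene end and C5 bears the methyl group. The bonds N6-C7 and N9-C5 form, and a five-membered ring closes.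

Which of the two new bonds should be the shorter one at the transition state? The forecaster pictured N9 as the nucleophilic end of the dipole and N6 as the electrophilic end. It reasoned that partner B would donate mainly from its terminal carbon C7 into N6, so that N6-C7 should be the more advanced bond. The forecaster expected N9-C5 to lag and to be the longer bond, since the lone pair on N9 would be delocalized into the ester group and C5 would be the more substituted carbon. The forecaster assumed typical distances for both forming bonds.

How high should the barrier be, and where should the transition state stand? The forecaster reasoned that the cost would lie in breaking the alkene pi bond and disrupting the delocalization of the dipole. It reasoned that the ester group on the dipole would add to this cost and that partner B would bring little activation. The transition state should stand midway along the path.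

How long are the two forming bonds at the transition state? The optimised structure has N6-C7 at 2.14 Å at the transition state. The forecast of 2.08 Å for N6-C7 came out 0.06 Å too short, which counts as a hit. The other terminus of the dipole shows N9-C5 at 2.19 Å. The forecast of 2.32 Å for N9-C5 came out 0.13 Å too long, which counts as a hit. The finished ring has N6-C7 at 1.46 Å at the product end of the path and N9-C5 at 1.48 Å.

How far have the bonds come at that point? The charges are IAO charges and the bond orders are of Wiberg's kind, in the IAO basis, at B3LYP-D3(BJ)/def2-SVP. The two new contacts carry an N6-C7 bond order of 0.38 at the transition state and an N9-C5 bond order of 0.33. The bonds of the dipole and the alkene carry an N6-N2 bond order of 1.33, a C7-C5 bond order of 1.52 and an N9-N2 bond order of 1.21. N6-C7 has made 38% of its change in bond order, and N9-C5 has made 35% of its change in bond order. On average the two forming bonds stand at 36% of their change in bond order. The blind forecast that the transition state would be central does not hold: the transition state is early.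

What motion carries the system across the saddle point? The calculation assigns the transition state a single imaginary frequency of 361i cm-1. Of the stretching of the two forming bonds in the imaginary mode, N6-C7 makes up 51%. The two forming bonds show a synchronicity of 0.95 at the transition state. The path runs in one stage.

That leaves the energies. What follows is enthalpy at PBE0-D3(BJ)/def2-TZVP on geometries from B3LYP-D3(BJ)/def2-SVP in the gas phase wherever nothing else is named, with each barrier counted from the complex of the two partners. The path as a whole has a reaction energy of -34.9 kcal/mol in enthalpy between the minima at the two ends of the path at PBE0-D3(BJ)/def2-TZVP//B3LYP-D3(BJ)/def2-SVP in the gas phase.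

What does it cost to bend the two partners into the geometry of the transition state? The electronic distortion energy of partner B at B3LYP-D3(BJ)/def2-SVP in the gas phase, 7.3 kcal/mol, is smaller than that of partner A, 13.7 kcal/mol. The 13.7 kcal/mol of electronic energy to distort partner A, the 7.3 kcal/mol of electronic energy to distort partner B and the electronic interaction energy of -15.7 kcal/mol between them add up to the barrier of 5.3 kcal/mol in electronic energy above the separated molecules at B3LYP-D3(BJ)/def2-SVP in the gas phase.

And the barrier itself? The step comes out with a 14.5 kcal/mol barrier in enthalpy above the complex of the two partners at PBE0-D3(BJ)/def2-TZVP//B3LYP-D3(BJ)/def2-SVP in the gas phase. The blind forecast of 19.0 kcal/mol for the barrier in enthalpy above the complex of the two partners at PBE0-D3(BJ)/def2-TZVP//B3LYP-D3(BJ)/def2-SVP in the gas phase came out 4.5 kcal/mol too high.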